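Question: for the step `C/[N+:7]([O-:8])=[CH:6]/c1cccs1.C[C:2]1=[CH:5]C1>>C[N:7]1[O:8][C@H:5]2C[C@@:2]2(C)[C@@H:6]1c1cccs1`, how do the bonds change along the path, and how high is the barrier?

Answer: two bonds have to be made, C6-C2 and O8-C5. What has to be broken is one bond of each drawn double bond: C6-N7 drops to a single bond, and C2-C5 drops to a single bond. In `C/[N+:7]([O-:8])=[CH:6]/c1cccs1`, C6 carries a hydrogen and a thiophene ring, N7 carries a methyl group and the formal positive charge, and O8 carries the formal negative charge. C6, N7 and O8 form a three-atom unit with N7 in the middle. In `C[C:2]1=[CH:5]C1`, C2 and C5 are the doubly bonded atoms of a three-membered ring, with a methyl group on C2 and a hydrogen on C5. Each new bond joins one end of the three-atom unit to one end of that double bond. In `C[N:7]1[O:8][C@H:5]2C[C@@:2]2(C)[C@@H:6]1c1cccs1`, N7, O8, C5, C2 and C6 make up a five-membered ring, which shares C2-C5 with the three-membered ring, and N7 and O8 carry no formal charge.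

As drawn, from left to right, this step is a 1,3-dipolar cycloaddition of a nitrone to an alkene.

The ring that holds the reacting double bond sits under the dipole's middle atom, and the group on that ring's reacting carbon points away from that atom.

Two conventions are needed for the path. What follows is electronic energy at B3LYP-D3(BJ)/def2-SVP in the gas phase, with each barrier counted from the complex of the two partners, wherever nothing else is named. By bond order is meant the Wiberg bond order in the IAO basis, by charge the IAO charge.

The pairs to look at are C6 with C2 and O8 with C5. Once 3% of the stretch of the path in which the bonds change lies behind, the electronic energy at B3LYP-D3(BJ)/def2-SVP in the gas phase has come to 7.5 kcal/mol above the complex of the two partners; C6-C2 measures 2.77 Å (bond order 0.05), O8-C5 measures 2.46 Å (0.07).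

Where does the transition state lie? The transition state lies at 45% of the stretch of the path in which the bonds change. In the calculation, reaching it costs a barrier that comes to 16.6 kcal/mol in electronic energy above the complex of the two partners at B3LYP-D3(BJ)/def2-SVP in the gas phase. Right beside that figure stands a barrier that comes to 19.1 kcal/mol in electronic energy above the complex of the two partners at ωB97M-V/def2-TZVP//B3LYP-D3(BJ)/def2-SVP in the gas phase.

How far have the two forming bonds come at the transition state? At the transition state the two forming bonds stand, on average, at 34% of their change in bond order; under 40% counts as early and over 60% as late, so it is early; the per cent of the stretch measures something else, the place on the way. And which of O8-C5 and C6-C2 has come further there? At the transition state, O8-C5 and C6-C2 are about equally far along.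

Do these two bonds change together or one after the other? Along the path O8-C5 and C6-C2 change together. O8-C5 has made half of its change by 55% of the stretch of the path in which the bonds change, and C6-C2 has made half of its change by 57% of that stretch. The path has a single stage.

Now C6-C2 and O8-C5 once more. Once 75% of the stretch of the path in which the bonds change lies behind, the electronic energy at B3LYP-D3(BJ)/def2-SVP in the gas phase has come to 2.5 kcal/mol above the complex of the two partners; C6-C2 measures 1.90 Å (bond order 0.71), O8-C5 measures 1.74 Å (0.73).

At 75% of that stretch the path is not yet at its end: the energy there lies 37.1 kcal/mol above the minimum at the product end of the path. The step has a -34.6 kcal/mol reaction energy in electronic energy between the minima at the two ends of the path at B3LYP-D3(BJ)/def2-SVP in the gas phase.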